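`COC[C@H:1]([OH:2])[CH3:5]`

Four atoms make up the ring in which everything happens: C1, O2, H2 and C5. In the alcohol `COC[C@H:1]([OH:2])[CH3:5]` the hydroxyl hydrogen H2 sits on O2, O2 sits on C1, and the methyl carbon C5 is bonded to C1. For methane to leave, H2 has to cross from oxygen to the methyl carbon. C5-H2 forms, O2-H2 breaks, C1-C5 breaks, and C1-O2 rises to a double bond, which leaves an aldehyde. The whole step reads `COC[C@H:1]([OH:2])[CH3:5]>>COC[CH:1]=[O:2].[CH4:5]`.

What is changed? The second alcohol, `C[C@@H]1C[C@@H]1[C@@H:1]([CH3:5])[OH:2]`, carries a cyclopropyl ring with a methyl group on it, cis as drawn, where the other carries a methoxymethyl group. The group stands on C1, an atom of the ring that gives up its bond to C5. The other three ring atoms keep their surroundings as drawn.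

How high is the barrier in each member, and what does the exchange do to it? For the energies, what follows is electronic energy at ωB97M-V/def2-TZVP on geometries from B3LYP-D3(BJ)/def2-SVP in the gas phase wherever nothing else is named, with each barrier counted from the minimum at the reactant end of the path. In the calculation, going from the methoxymethyl member to the 2-methylcyclopropyl (cis) member lowers the barrier in electronic energy above the minimum at the reactant end of the path at ωB97M-V/def2-TZVP//B3LYP-D3(BJ)/def2-SVP in the gas phase by 1.4 kcal/mol, from 89.2 kcal/mol to 87.8 kcal/mol.

The varied group is attached to C1. The bond to ask about next is C1-C5. How long is it at each saddle point? The methoxymethyl member shows a C1-C5 distance of 1.97 Å at the transition state of the methoxymethyl member. The cyclopropyl member shows a C5-C1 distance of 2.00 Å at the transition state of the 2-methylcyclopropyl (cis) member.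

How far has each bond come? A word on terms: by bond order is meant the Wiberg bond order in the IAO basis, by charge the IAO charge, at B3LYP-D3(BJ)/def2-SVP. In the methoxymethyl member, at the transition state of the methoxymethyl member, C5-H2 is less advanced than C1-C5, and at the transition state of the methoxymethyl member, C5-H2 is less advanced than O2-H2. Turning to the other alcohol, at the transition state of the 2-methylcyclopropyl (cis) member, C5-C1 is further along than C5-H2, and at the transition state of the 2-methylcyclopropyl (cis) member, C5-H2 is less advanced than O2-H2.

Where along the path does the saddle point lie? The computed answer is that the transition state is central in both members.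

What charge does C1 carry while its methyl group departs? Here the charge on C1 at the transition state of the 2-methylcyclopropyl (cis) member, 0.26 e, is more positive than that at the transition state of the methoxymethyl member, 0.23 e.

And the three ring atoms away from the varied group? For these, the two members are about the same in the C5-H2 distance, the O2-H2 distance, the charge on H2, the charge on O2 and the charge on C5, all at the transition state.

Where does the step end, with methane and the aldehyde apart? At the product side, the reaction energy in electronic energy between the minima at the two ends of the path at ωB97M-V/def2-TZVP//B3LYP-D3(BJ)/def2-SVP in the gas phase for the 2-methylcyclopropyl (cis) member, 7.6 kcal/mol, is lower than that for the methoxymethyl member, 10.8 kcal/mol.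

One question remains: what does each barrier come to when the energy is taken at the level of the geometries themselves? The methoxymethyl member has an 88.1 kcal/mol barrier in electronic energy above the minimum at the reactant end of the path at B3LYP-D3(BJ)/def2-SVP in the gas phase for the methoxymethyl member. The cyclopropyl member has an 86.2 kcal/mol barrier in electronic energy above the minimum at the reactant end of the path at B3LYP-D3(BJ)/def2-SVP in the gas phase for the 2-methylcyclopropyl (cis) member.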